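`CC(C)(C)[N+:6](=[CH2:7])[O-:1].C[C:4](C)=[S:3]`

The bonds we have to make are C7-S3 and O1-C4, and we write the whole step on the board as `CC(C)(C)[N+:6](=[CH2:7])[O-:1].C[C:4](C)=[S:3]>>CC(C)(C)[N:6]1[CH2:7][S:3][C:4](C)(C)[O:1]1`. Two bonds form. C7-N6 drops to a single bond, and S3-C4 drops to a single bond. As drawn, from left to right, this step is a 1,3-dipolar cycloaddition of a nitrone to a thiocarbonyl group. Partner A is `[CH2:7]=[N+:6]([O-:1])C(C)(C)C`, which bears O1, N6 and C7, and partner B is `C[C:4](C)=[S:3]`, which bears S3 and C4.

Let us look at what surrounds the reacting atoms. N6 carries the tert-butyl group and a formal positive charge, O1 carries a formal negative charge, and C7 is a methylene end. In partner B, C4 carries two methyl groups and is doubly bonded to S3. In the product the formal charges are gone, and N6, C7, S3, C4 and O1 make up a ring of five atoms.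

That leaves us with some open questions. Does an intermediate lie between the partners and the ring? Which partner gives electrons? What does it cost to bend each partner into shape? How high is the climb, and where does the step end?

Take the intermediate. The path runs in one stage. At the transition state the reacting atoms form a ring of five atoms, and the optimised structure has lengths of 2.48 Å for C7-S3 and 1.99 Å for O1-C4 at the transition state. Set beside these stand C7-S3 measuring 1.86 Å at the product end of the path and O1-C4 measuring 1.44 Å.

By bond order is meant the Wiberg bond order in the IAO basis, by charge the IAO charge, at B3LYP-D3(BJ)/def2-SVP. How far has each new bond come? The bond order of C7-S3 at the transition state, 0.35, and that of O1-C4, 0.40, are about the same. The two forming bonds have made 39% of their change in bond order on average at the transition state, and the calculation assigns a synchronicity of 0.92 at the transition state. Among the old bonds we find C7-N6 with a bond order of 1.46 at the transition state, S3-C4 with a bond order of 1.41 and N6-O1 with a bond order of 1.16. Where does that place the saddle point between the two ends? This is an early transition state.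

Now the electrons. Partner A has given up 0.09 e of charge at the transition state, and partner B has taken up 0.09 e of charge at the transition state. We turn next to energies. The setting, unless another is named: electronic energy, B3LYP-D3(BJ)/def2-TZVP//B3LYP-D3(BJ)/def2-SVP, the gas phase, with a barrier measured from the complex of the two partners. Looking at the frontier orbitals, the gap from the HOMO of partner A to the LUMO of partner B at B3LYP-D3(BJ)/def2-SVP, 4.1 eV, is smaller than the gap from the HOMO of partner B to the LUMO of partner A at B3LYP-D3(BJ)/def2-SVP, 5.2 eV.

And the cost of bending? The electronic distortion energy of partner A at B3LYP-D3(BJ)/def2-SVP in the gas phase, 8.3 kcal/mol, and that of partner B, 9.2 kcal/mol, are about the same. Once bent, the partners meet with an electronic interaction energy of -24.3 kcal/mol between the two distorted partners at the transition state at B3LYP-D3(BJ)/def2-SVP in the gas phase.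

How high is the climb, then? The calculation gives a barrier of 6.3 kcal/mol at B3LYP-D3(BJ)/def2-TZVP//B3LYP-D3(BJ)/def2-SVP in the gas phase, in electronic energy, above the complex of the two partners. The step ends with a reaction energy of -10.3 kcal/mol at B3LYP-D3(BJ)/def2-TZVP//B3LYP-D3(BJ)/def2-SVP in the gas phase, in electronic energy, between the minima at the two ends of the path.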